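Start with the drawing on the board: `O(CCCCN(C)[CH2:9]C#C)c1cc2CCC(c2cc1)=O.O=C1c2ccccc2C([N:8]1[O:3])=O>>c1c(cc2c(c1)C(=O)CC2)OCCCCN([CH:9]C#C)C.c12c(C(=O)[N:8](C1=O)[OH:3])cccc2`. This is a hydrogen atom transfer to the phthalimide N-oxyl radical. Look at the left side and you find C9 carrying H9, bonded to the alkyne carbon and to the amine nitrogen of the substrate. A chain of four carbons runs from that nitrogen to the aryl ether oxygen. The phthalimide oxyl bears O3 on N8. On the right, C9-H9 breaks and H9-O3 forms.

Now, what can you say with only this in front of you? The forecaster had the structures, the changing bonds, the method and the questions, but no number. The forecaster reasoned that the nitrogen lone pair and the alkyne should both weaken the carbon-hydrogen bond at C9. It reasoned that this bond should be somewhat weaker than the oxygen-hydrogen bond gained, which would make the step mildly exothermic. The forecaster expected a favourable polar match as well, with charge flowing from the amine carbon toward the oxyl. What of the climb from the bound partners? The forecaster argued that the association energy would raise the electronic barrier slightly. It argued that the lost zero-point energy of the stretching bond should lower it, and entropy should change little. And the geometry? The forecaster expected a nearly central transition state for a transfer between carbon and oxygen. C9-H9 should be clearly stretched there, and H9-O3 should remain above its final length.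

So how high is the climb? Counting starts at the complex of the two partners, with gas-phase free energy (1 atm, 298 K, low modes treated after Grimme). Structures and energies were produced by a neural network potential named OrbMol v2. The potential aims to copy ωB97M-V/def2-TZVPD. Electronic energies were corrected by a small network trained on like steps at the potential's target DFT level. The transfer of H9 from C9 to O3 faces a 9.8 kcal/mol barrier. The blind guess of 8.0 kcal/mol for the barrier was 1.8 kcal/mol too low. On the balance of the step, you get a -9.0 kcal/mol reaction energy, between the two end minima, the products lying together as one complex. A single conformer and arrangement of the partners was followed, and a lower one is not ruled out.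

Now take the geometry, bond by bond. The carbon side has a C9-H9 distance of 1.10 Å at the path's start and C9-H9 measuring 1.22 Å at the transition state. The guess of 1.26 Å for C9-H9 proved 0.04 Å too long. What about the bond inside the oxyl? In the calculation you see N8-O3 measuring 1.25 Å in the path's first minimum, N8-O3 measuring 1.31 Å at the transition state and N8-O3 measuring 1.36 Å at the path's product end. On the oxygen side, the product has an H9-O3 separation of 0.98 Å at the path's product end and the saddle point has H9-O3 measuring 1.42 Å in the transition structure. The guess of 1.28 Å for H9-O3 was 0.14 Å too short. The correction enters the electronic energy only, and the thermal terms are the potential's own.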